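I start with the bonds. `[Ni:2]([Br:5])([CH2:4][CH2:1]c1cnc(nc1Nc1cc(C)[nH]n1)NCC=C)<-[C:6]1N(c2c(cccc2C(C)C)C(C)C)C=CN1c1c(cccc1C(C)C)C(C)C>>[NiH:2]<-1([Br:5])(<-[C:6]2N(C=CN2c2c(C(C)C)cccc2C(C)C)c2c(C(C)C)cccc2C(C)C)<-[CH2:4]=[CH:1]1c1c(Nc2cc([nH]n2)C)nc(nc1)NCC=C`. As the drawing has it, Ni2-H1 forms, and C1-H1 breaks; C1 joins Ni2 as part of the bound alkene. What happens here is the loss of a beta hydrogen from a nickel alkyl to the metal. I note the method early. OrbMol v2 (a neural network potential) provided both energies and geometries. Now I read the drawing from the metal outward. At the start Ni2 bears a bis(diisopropylphenyl) imidazolylidene carbene and bromide. At the start H1 and C1 are held by Ni2 in an agostic contact that is not drawn. The alkyl chain runs from Ni2 through C4 to C1. C1 holds H1 and a pyrimidine ring. That ring bears an allylamino group and an amino group linked to a methylpyrazole ring. At the start C4 stands across Ni2 from C6, at the end the former H1 from Br5; forms with the ligands rearranged were not computed. The complex was taken as a singlet throughout.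

The forecaster was given the structures, the type of step, the method and a remark on the start, but no number. The forecaster judged the start to be well along the path, and it saw little reorganisation ahead, as H1 had only to shift from C1 onto the metal while C4 and C1 rotated into the side-on alkene. It saw no severe clash of strong donors around the new hydride, though some destabilisation remained. It took the wings of the carbene to crowd the metal while changing little between start and saddle. It reckoned that the electron-poor pyrimidine on C1 made H1 slightly more acidic and would conjugate with the forming double bond, easing the cleavage. It judged the saddle to be fairly late in the contraction of Ni2-H1. For the cost, it weighed the few energy units usually needed to break such a contact at nickel and added a little for the stabilised start.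

I turn to what the calculation found. I follow the hydrogen first. At the outset Ni2-H1 is 1.61 Å, at the top 1.44 Å, at the finish 1.43 Å. For Ni2-H1 in the transition structure the guess stood at 1.48 Å, 0.04 Å too long. C1-H1 is 1.23 Å at the outset. Then I check the carbon frame. At the outset Ni2-C1 stands at 2.13 Å. At the outset Ni2-C4 is 1.90 Å, at the top 2.00 Å. C4-C1 moves from 1.47 Å at the outset to 1.40 Å at the top and to 1.36 Å at the finish. Then the two ligands. Ni2-C6 is 1.97 Å at the outset, 1.91 Å at the top and 1.86 Å at the finish. At the top Ni2-Br5 measures 2.36 Å; it is 2.31 Å at the outset and 2.40 Å at the finish.

One step remains before the energies. OrbMol v2 was fitted to ωB97M-V/def2-TZVPD; a small network trained at that level on like steps corrected the electronic energies. What does the top cost? Gas-phase electronic energy is meant, measured from the starting minimum, save where noted. The path crosses a saddle point 1.9 kcal/mol above the start in electronic energy. One initial conformer lies behind the barrier. For the barrier in electronic energy the forecast came to 7.0 kcal/mol, 5.1 kcal/mol too high. Where does the end lie? The end minus the start is -0.5 kcal/mol in electronic energy, too little to call one the lower. I set the two barriers together. One barrier of the step, forward or back, lies near the error of the method. Free energy gives a barrier of 1.7 kcal/mol in free energy (298 K, one atmosphere, Grimme's treatment of low modes). The thermal terms stem from the potential without the correction. In free energy at 298 K the end lies at -0.3 kcal/mol against the start. I keep two notes for the end. Zero-point energy is not part of the electronic energies, and a hydrogen moves in this step. No length is given for C1-H1 in the transition state, where the method is less sure.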